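`C/[N+:6]([CH2-:4])=[CH:1]/C.c1cncc(C[C:5]#[CH:3])c1`

The bonds to make are C1-C3 and C4-C5, and the reaction as drawn is `C/[N+:6]([CH2-:4])=[CH:1]/C.c1cncc(C[C:5]#[CH:3])c1>>C[N:6]1[CH2:4][C:5](Cc2cccnc2)=[CH:3][C@@H:1]1C`. As drawn, from left to right, this step is a 1,3-dipolar cycloaddition of an azomethine ylide to an alkyne.

Here is how I read the drawing. On the left, N6 carries the formal positive charge and three carbons: a methyl group, C4 and C1. C4 is a methylene end with the formal negative charge. C1 is joined to N6 by a double bond and bears a methyl group of its own. The other partner is a terminal alkyne: C3 carries the hydrogen, and C5 carries a methylene linker to a pyridine ring.

No bond has to be broken outright, and nothing leaves. C1-N6 drops to a single bond. C3-C5 is a triple bond on the left and a double bond on the right. The product holds a five-membered ring, running N6, C4, C5, C3, C1, and the formal charges are gone. C3 and C1 each keep their hydrogen, C4 keeps its two, and N6 keeps its methyl group. C1 is a stereocentre in the product, and C5 holds the side chain with the pyridine ring.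

On the energies, unless something else is named, barriers are counted from the complex of the two partners and given in electronic energy, in the gas phase, at B3LYP-D3(BJ)/def2-SVP. On the bonds, the bond orders are of Wiberg's kind, in the IAO basis and the charges are IAO charges.

What I want to know is plain: where the saddle point sits, how high it stands, and how far the new bonds have come there. The atoms to watch are C1 and C3 on one side of the new ring, and C4 and C5 on the other. The point at 2% of the stretch of the path in which the bonds change has an electronic energy at B3LYP-D3(BJ)/def2-SVP in the gas phase of 2.5 kcal/mol above the complex of the two partners, with 2.77 Å for C1-C3 (bond order 0.07), 2.82 Å for C4-C5 (0.07).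

Where does the transition state lie? The transition state lies at 27% of the stretch of the path in which the bonds change.

How high does it stand? In the calculation that is a 5.3 kcal/mol barrier at B3LYP-D3(BJ)/def2-SVP in the gas phase, in electronic energy, above the complex of the two partners. Beside it stands a 6.8 kcal/mol barrier at ωB97M-V/def2-TZVP//B3LYP-D3(BJ)/def2-SVP in the gas phase, in electronic energy, above the complex of the two partners.

How far have the two forming bonds come at the transition state? Early or late is judged here by the bond orders: on average the two forming bonds have come 20% of their way at the transition state (early under 40%, late over 60%), which makes it early; the place on the way, in per cent of the stretch, is a second measure. The path has a single stage.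

Back to the same atoms, C1 and C3, C4 and C5. The point at 50% of the stretch of the path in which the bonds change has an electronic energy at B3LYP-D3(BJ)/def2-SVP in the gas phase of 2.6 kcal/mol below the complex of the two partners, with 2.20 Å for C1-C3 (bond order 0.52), 2.19 Å for C4-C5 (0.52).

The point at 50% of that stretch is not the path's end: its energy stands 74.8 kcal/mol above the minimum at the product end of the path. The calculation gives a -77.4 kcal/mol reaction energy at B3LYP-D3(BJ)/def2-SVP in the gas phase, in electronic energy, between the minima at the two ends of the path.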